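Two bonds have to break in `CC(C)C[C:5]1=[CH:6][C@H:9](C)[N:8]=[N:3][CH2:7]1>>CC(C)C[C:5](/[CH:6]=[CH:9]/C)=[CH2:7].[N:8]#[N:3]`: C9-N8 and C7-N3. Each ties a ring carbon to a ring nitrogen, and with both gone the ring is open and N3 and N8 leave as a molecule of their own. Nothing new forms between atoms that were apart. The other four changes are changes of order among bonds already present.

What does the reactant hold? It is a six-membered ring of four carbons and two nitrogens, running C5, C6, C9, N8, N3, C7 and back to C5. C5 and C6 share the one carbon-carbon double bond of the ring, and N3 and N8 share a double bond. C5 carries an isobutyl group, C6 one hydrogen, C9 a methyl group and one hydrogen, and C7 two hydrogens. N3 and N8 carry nothing else: N3 is bonded to C7 and N8 to C9.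

Where do the double bonds go? C9 is bonded to C6 and C7 to C5, so the two carbons freed from nitrogen flank the C5-C6 double bond. C9-C6 rises to a double bond. C5-C7 rises to a double bond. C6-C5 drops to a single bond. N3-N8 rises to a triple bond. Every one of the six ring bonds changes.

What comes out? The carbon part is the open chain `[CH2:7]=[C:5](/[CH:6]=[CH:9]/C)CC(C)C`. C7 is now a terminal methylene group doubly bonded to C5, which keeps the isobutyl group, and C6 is doubly bonded to C9, which keeps the methyl group. C5 and the methyl group are drawn on opposite sides of that double bond. C9 is a stereocentre in the reactant and an alkene carbon in the product. The two nitrogens depart as `N#N`.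

How high is the barrier to this one step?

Energies are electronic, at B3LYP-D3(BJ)/def2-SVP; the barrier is counted from the minimum at the reactant end of the path; each number in a solvent rests on single points at the gas-phase geometries and is set against the gas phase; 0.5 kcal/mol or less counts as about the same. The calculation gives this loss of dinitrogen a barrier of 9.3 kcal/mol in the gas phase.

For acetonitrile, the conductor-like model raises the barrier by 1.9 kcal/mol; SMD raises it by 2.4 kcal/mol. For toluene, the conductor-like model raises the barrier by 1.0 kcal/mol; SMD raises it by 1.2 kcal/mol. In the conductor-like model the barrier comes out 0.9 kcal/mol higher in acetonitrile than in toluene.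

Charges are IAO charges. The labelled atoms are the six ring atoms of the reactant as drawn, C5, C6, C9, N8, N3 and C7, and the bonds that change at them are C9-N8 and C7-N3, which break, and C9-C6, C5-C7, N3-N8 and C6-C5, which change order. Signs aside, the labelled atoms bear about as much charge at the transition state as at the reactant end of the path. Of every 100 steps computed alike whose labelled atoms bear about as much charge, signs aside, at the transition state, acetonitrile in the conductor-like model lowers the barrier in 55, leaves it about the same in 33 and raises it in 12: this step is one of the 12 with the higher barrier; in SMD acetonitrile raises this step's barrier.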